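`C/[N:3]=[N+:4](\C)[N-:7]C.C[C:6]#[CH:1]`

A methyl group sits on each of N3, N4 and N7. On the other molecule, C6 bears a methyl group and C1 a hydrogen. That much is certain from the drawing, and a careful reader should ask for little else yet. The step as drawn is `C/[N:3]=[N+:4](\C)[N-:7]C.C[C:6]#[CH:1]>>C[N:3]1[N:4](C)[N:7](C)[C:6](C)=[CH:1]1`. As drawn, from left to right, this step is a 1,3-dipolar cycloaddition of an azimine to an alkyne. Partner A is `C/[N:3]=[N+:4](\C)[N-:7]C`, which bears N3, N4 and N7, and partner B is `[CH:1]#[C:6]C`, which bears C1 and C6.

What has to change? Two bonds form, N3-C1 and N7-C6. In the drawing, N3-N4 drops to a single bond and the triple bond C1-C6 drops to a double bond. The product is drawn with a ring of five atoms.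

What might one expect from these structures alone? The forecaster reasoned that N3-C1 would lead, since it would join the alkyne carbon without a methyl group to the formally neutral end of partner A. The methyl groups on N7 and C6 should also retard closure of N7-C6. The forecaster expected N3-C1 to be the shorter bond at the transition state and N7-C6 the longer. It reasoned that partner A would have to bend and lose some delocalization. It thought the methyl groups would add cost at both forming bonds.

Those are claims to test, and geometry is the first test. The optimised structure has 2.08 Å for N3-C1 and 2.22 Å for N7-C6 at the transition state. The forecast of 2.15 Å for N3-C1 came out 0.07 Å too long, which counts as a hit. The forecast of 2.40 Å for N7-C6 came out 0.18 Å too long.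

Lengths need a yardstick: by bond order is meant the Wiberg bond order in the IAO basis, by charge the IAO charge, at B3LYP-D3(BJ)/def2-SVP. How far has each forming bond come? N3-C1 has covered 35% of the way to its product bond order at the transition state, and N7-C6 has covered 32% of the way to its product bond order. The blind forecast that N3-C1 would be further along than N7-C6 at the transition state does not hold: at the transition state, N3-C1 and N7-C6 are about equally far along. A single figure for the balance between them is a synchronicity of 0.95 at the transition state. What of the bonds already present? The calculation finds a bond order of 1.28 for N3-N4 at the transition state, a bond order of 2.46 for C1-C6 and a bond order of 1.31 for N4-N7. Where on the path does this point lie, and is there any intermediate to look for? The transition state is early, and the path runs in one stage.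

Which partner gives electrons? Partner A has given up 0.06 e of charge at the transition state, and partner B has taken up 0.06 e of charge at the transition state.

How high is the climb? Energies are given in electronic energy at ωB97M-V/def2-TZVP//B3LYP-D3(BJ)/def2-SVP in the gas phase, unless something else is named, and a barrier is counted from the separated molecules. The calculation gives a barrier in electronic energy above the separated molecules at ωB97M-V/def2-TZVP//B3LYP-D3(BJ)/def2-SVP in the gas phase that comes to 20.4 kcal/mol. The blind forecast of 17.0 kcal/mol for the barrier in electronic energy above the separated molecules at ωB97M-V/def2-TZVP//B3LYP-D3(BJ)/def2-SVP in the gas phase came out 3.4 kcal/mol too low. A sceptic then asks how much rests on the choice of functional. Keeping the structures of the saddle point and of the minima on both sides as B3LYP-D3(BJ)/def2-SVP gave them, the barrier in electronic energy above the separated molecules in the gas phase is 16.1 kcal/mol at B3LYP-D3(BJ)/def2-SVP, 18.9 kcal/mol at M06-2X/6-311+G(d,p), 14.8 kcal/mol at PBE0-D3(BJ)/def2-SVP, 18.9 kcal/mol at ωB97X-D/def2-SVP and 20.4 kcal/mol at ωB97M-V/def2-TZVP.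

What does it cost to bend each partner into shape, and what comes back? The 18.6 kcal/mol of electronic energy to distort partner A, the 11.4 kcal/mol of electronic energy to distort partner B and the electronic interaction energy of -13.9 kcal/mol between them add up to the barrier of 16.1 kcal/mol in electronic energy above the separated molecules at B3LYP-D3(BJ)/def2-SVP in the gas phase. The electronic distortion energy of partner B at B3LYP-D3(BJ)/def2-SVP in the gas phase, 11.4 kcal/mol, is smaller than that of partner A, 18.6 kcal/mol.

Where does the step end? The path closes with a reaction energy in electronic energy between the separate, relaxed molecules of the two sides at ωB97M-V/def2-TZVP//B3LYP-D3(BJ)/def2-SVP in the gas phase that comes to -52.5 kcal/mol.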